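What sits at the reacting atoms of `C[C:2]1(C)[CH:1]=[C:3](c2ncco2)[CH:9]=[CH:8][S:7]1>>C[C:2](C)=[CH:1]/[C:3](c1ncco1)=[CH:9]\[CH:8]=[S:7]`? C2 carries two methyl groups, and C3 carries a ring substituent. C1, C9 and C8 each carry one hydrogen, and S7 carries nothing beyond its two ring bonds.

What is that substituent? It is a five-membered ring of three carbons, one nitrogen and one oxygen, joined through the carbon that lies between the nitrogen and the oxygen.

What kind of step is drawn here? As drawn, from left to right, this step is a six-electron ring opening of a 2H-thiopyran, in which the bond from sulfur to the saturated ring carbon breaks, to an open-chain thiocarbonyl compound with a cis middle double bond.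

What is the molecule on each side? The reactant is a six-membered ring of five carbons and one sulfur, with two double bonds in the ring. Its double bonds are C1-C3 and C9-C8, and S7 is bonded to C2 and C8. The product is an open chain with the atoms in the order C2, C1, C3, C9, C8, S7, and S7 stands at its end.

Which connection is gone, and which is new? S7-C2 breaks, and no new connection between atoms appears.

Which bonds change their drawn order? C2-C1 rises to a double bond, C3-C9 rises to a double bond, and S7-C8 rises to a double bond. C1-C3 drops to a single bond, and C9-C8 drops to a single bond.

One set of geometries, optimised at B3LYP-D3(BJ)/def2-SVP, serves both levels; the energies are electronic, in the gas phase; reaction energies are differences between the reactant and the product, each at its lowest located minimum.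

For this step the calculation gives a reaction energy of 14.2 kcal/mol at B3LYP-D3(BJ)/def2-SVP and of 19.2 kcal/mol at ωB97M-V/def2-TZVP; that is a shift of +5.0 kcal/mol.

Among the 290 steps counted for this class, the same change of level shifts the reaction energy by +5.6 kcal/mol in the median, by +3.8 kcal/mol to +7.0 kcal/mol in eight of ten; this step is among those counted and lies inside that span.

On a further step of the class, the reaction energy at ωB97M-V/def2-TZVP is estimated as the one at B3LYP-D3(BJ)/def2-SVP plus 5.6 kcal/mol, with a margin of 1.8 kcal/mol, that span's farthest reach from its median; what the margin covers is the shift's spread among the counted steps, not the error of either level.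

Worked on this step, 14.2 kcal/mol plus 5.6 kcal/mol makes 19.8 kcal/mol, against 19.2 kcal/mol at ωB97M-V/def2-TZVP, 0.6 kcal/mol away, inside the margin.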